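Where between reactant and product does the saddle point of this step sit, and how high is it?

The step as drawn: `C[S@@:8](=[O:2])[CH:4]1CCC(C(F)(F)F)(C(F)(F)F)C[CH2:3]1>>C[S:8][OH:2].FC(F)(F)C1(C(F)(F)F)CC[CH:4]=[CH:3]C1`

As drawn, from left to right, this step is a sulfoxide syn elimination.

Note to self: read the drawing before touching any numbers. The ring is a six-membered carbocycle. C4 carries the sulfur S8, which holds a methyl group and the oxygen O2. C3 is the ring neighbour of C4 and bears H3. The two trifluoromethyl groups share one ring carbon, and a single methylene separates that carbon from C3. So H3-O2 forms, H3-C3 breaks, C4-S8 breaks, S8-O2 drops to a single bond, and C3-C4 rises to a double bond. The oxygen on one ring carbon's substituent has to reach the hydrogen on the neighbouring ring carbon.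

How do H3 and S8 stand relative to each other about C3-C4 at the top of the path? The transition state has an angle H3-C3-C4-S8 of 9° at the transition state.

Now the distances. The reactant end starts from an H3-C3 distance of 1.10 Å at the reactant end of the path and a C4-S8 distance of 1.90 Å. How long are the three bonds at the saddle point? The optimised structure has H3-O2 at 1.29 Å and H3-C3 at 1.31 Å and C4-S8 at 2.44 Å at the transition state. For scale, the finished bond to oxygen has an H3-O2 distance of 0.98 Å at the product end of the path.

Next, how far has each bond come? Convention for these notes: charges are IAO charges and bond orders are Wiberg bond orders in the IAO basis, at B3LYP-D3(BJ)/def2-SVP. H3-O2 has made 48% of its change in bond order at the transition state, H3-C3 has made 49% of its change in bond order, and C4-S8 has made 52% of its change in bond order. H3-O2, H3-C3 and C4-S8 are about equally far along at the transition state. The bond order of H3-C3 at the transition state, 0.48, is larger than that of C4-S8, 0.39. The ring bond between the two carbons stands at a C3-C4 bond order of 1.34 at the transition state.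

Does the charge on sulfur and oxygen stay put on the way up? The reactant end has S8 with a charge of 1.00 e at the reactant end of the path and O2 with a charge of -0.88 e. The saddle point has S8 with a charge of 0.61 e at the transition state and O2 with a charge of -0.70 e.

So, back to the opening question. The transition state is central, and the path runs in one stage.

What remains is the energy, and here the level is ωB97X-D/def2-SVP//B3LYP-D3(BJ)/def2-SVP in the gas phase, energies are told in electronic energy and a barrier is measured from the minimum at the reactant end of the path, save where something else is named. The calculation finds a barrier that comes to 29.3 kcal/mol above the minimum at the reactant end of the path, in electronic energy at ωB97X-D/def2-SVP//B3LYP-D3(BJ)/def2-SVP in the gas phase. The step ends with a 3.0 kcal/mol reaction energy between the minima at the two ends of the path, in electronic energy at ωB97X-D/def2-SVP//B3LYP-D3(BJ)/def2-SVP in the gas phase. The def2-SVP basis is too small for the bonds of oxidised sulfur. With the geometries unchanged, a better level, ωB97M-V/def2-TZVP, gives this step a barrier of 35.7 kcal/mol and a reaction energy of +10.2 kcal/mol.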